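What happens along the path of the step `CO/[C:5]([CH:8]=[CH2:2])=[CH:3]\CCC/[CH:9]=[CH:4]/C(F)(F)F>>CO[C:5]1=[CH:8][CH2:2][C@H:4](C(F)(F)F)[C@H:9]2CCC[C@H:3]12`, and how high is its barrier?

A methoxy group sits on C5. C5 is double-bonded to C3 and singly bonded to C8, and C8 is double-bonded to the methylene end C2. A trifluoromethyl group sits on C4, which is double-bonded to C9. A chain of three methylene carbons links C3 to C9. Two bonds form, C2-C4 and C3-C9. In the drawn product C8-C5 rises to a double bond, while C2-C8, C5-C3 and C4-C9 each drop to a single bond. The product as drawn holds a six-membered ring fused to a five-membered ring. As drawn, from left to right, this step is an intramolecular Diels-Alder reaction.

The forecaster reasoned that the methoxy group would place the largest nucleophilic character on C3. It argued that the trifluoromethyl group would make C9 the electrophilic end of its double bond. The forecaster concluded that nucleophilic C3 would pair with electrophilic C9. Given that pairing and the short tether, C3-C9 should change before C2-C4. The forecaster judged the push and pull to be moderate, and it expected one concerted event on a path of one stage. The forecaster reasoned that the tether would remove the translational cost, and it expected the trans bridge to add some cost back. The forecaster assumed that neither partner was strongly polarised, and it expected a central transition state.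

Along the path the atoms to watch are C2 with C4 and C3 with C9. The level is B3LYP-D3(BJ)/def2-SVP in the gas phase and the energies are given in electronic energy, unless something else is named; a barrier is counted from the minimum at the reactant end of the path. Bond orders are Wiberg bond orders in the IAO basis. On the bonds C2-C4 and C3-C9, at 24% of the stretch of the path in which the bonds change the electronic energy at B3LYP-D3(BJ)/def2-SVP in the gas phase is 13.9 kcal/mol above the minimum at the reactant end of the path, with C2-C4 at 2.63 Å (bond order 0.11), C3-C9 at 2.43 Å (0.14).

Where does the transition state lie? The transition state lies at 45% of the stretch of the path in which the bonds change. The climb to it amounts to a barrier of 17.5 kcal/mol in electronic energy above the minimum at the reactant end of the path at B3LYP-D3(BJ)/def2-SVP in the gas phase. Beside it stands a barrier of 21.9 kcal/mol in electronic energy above the minimum at the reactant end of the path at ωB97M-V/def2-TZVP//B3LYP-D3(BJ)/def2-SVP in the gas phase. The blind forecast of 22.0 kcal/mol for the barrier in electronic energy above the minimum at the reactant end of the path at B3LYP-D3(BJ)/def2-SVP in the gas phase was 4.5 kcal/mol too high. As to its place on the path, the blind forecast that the transition state would be central does not hold: judged by how far the bond changes have come, the transition state is early.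

Do C3-C9 and C2-C4 change together or one after the other? The forecast that C3-C9 would change before C2-C4 along the path stays open: the calculation does not settle it. On the course of the path as a whole, the forecast that the path would run in one stage holds: the path runs in one stage.

Once more for C2-C4 and C3-C9, at 97% of the stretch of the path in which the bonds change the electronic energy at B3LYP-D3(BJ)/def2-SVP in the gas phase is 20.8 kcal/mol below the minimum at the reactant end of the path, with C2-C4 at 1.73 Å (bond order 0.91), C3-C9 at 1.62 Å (0.93). At 97% of that stretch the path is not yet at its end: the energy there lies 19.7 kcal/mol above the minimum at the product end of the path. The step has a -40.5 kcal/mol reaction energy in electronic energy between the minima at the two ends of the path at B3LYP-D3(BJ)/def2-SVP in the gas phase.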